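`C[C:8]([CH:2]=[CH2:1])=[CH2:4].N#C[C:9]#[C:6]C#N`

Which bonds have to be made and which broken, and between which of C1, C4, C6 and C9? Take the reaction as drawn: `C[C:8]([CH:2]=[CH2:1])=[CH2:4].N#C[C:9]#[C:6]C#N>>C[C:8]1=[CH:2][CH2:1][C:9](C#N)=[C:6](C#N)[CH2:4]1`. The step drawn here, read from left to right, is a Diels-Alder reaction with an alkyne as the dienophile.

Two bonds have to be made: C1-C9 and C4-C6. None has to break outright, and four others change their order.

What is the diene? It is isoprene, `[CH2:1]=[CH:2][C:8](=[CH2:4])C`, a chain of four carbons, C1, C2, C8 and C4, with the double bonds C1-C2 and C8-C4 at its two ends and the single bond C2-C8 between them. C1 and C4 are methylene ends, each with two hydrogens. C2 carries one hydrogen, and C8 carries a methyl group. And the alkyne? It is dicyanoacetylene, `N#C[C:9]#[C:6]C#N`, with the triple bond C9-C6 and one cyano group on each of its two carbons.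

Which end meets which alkyne carbon? C1 binds C9, and C4 binds C6. At the saddle point, the reacting atoms form a ring of six atoms. In the same step, C1-C2 drops to a single bond, C8-C4 drops to a single bond, and C2-C8 rises to a double bond. C9-C6 goes from a triple bond to a double bond.

What is new in the product, `C[C:8]1=[CH:2][CH2:1][C:9](C#N)=[C:6](C#N)[CH2:4]1`? It has a ring of six carbons, closed through C1-C9 and C4-C6, with C2-C8 and C9-C6 as its two double bonds. C1 and C4 are now methylene carbons of that ring, C8 still bears the methyl group, and C9 and C6 each still bear a cyano group.

Barriers from the separated molecules, in electronic energy, in the gas phase, on geometries optimised at B3LYP-D3(BJ)/def2-SVP. Between B3LYP-D3(BJ)/def2-SVP and B3LYP-D3(BJ)/def2-TZVP this step's barrier moves by +1.5 kcal/mol: from 10.8 kcal/mol to 12.3 kcal/mol. Over 78 steps of the class, computed alike, that change has a median of +2.5 kcal/mol; its middle eight tenths run from +1.6 kcal/mol to +3.1 kcal/mol: this step lies under the lower end of that span. For a next step of this class computed alike: add the class's median to the barrier at B3LYP-D3(BJ)/def2-SVP and allow for 0.9 kcal/mol: in eight of ten or more of these steps the sum lay that near the barrier at B3LYP-D3(BJ)/def2-TZVP. For this step the sum did not come within the allowance: 13.3 kcal/mol, 1.0 kcal/mol from its barrier at B3LYP-D3(BJ)/def2-TZVP; taken as it is, the barrier at B3LYP-D3(BJ)/def2-SVP misses that at B3LYP-D3(BJ)/def2-TZVP by 1.5 kcal/mol; this step is one of the 78 steps counted.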